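`COc1cccc([C:3](=O)[O:2]/[CH:9]=[CH:4]\[C:8](C)=[O:7])c1>>COc1cccc([C:3](=O)[O:7]/[C:8](C)=[CH:4]\[CH:9]=[O:2])c1`

`C[C:8](=[O:7])/[CH:4]=[CH:9]\[O:2][CH:3]=O>>C/[C:8]([O:7][CH:3]=O)=[CH:4]/[CH:9]=[O:2]`

One class holds both reactions shown: taken from left to right as drawn, either one is a 1,5-shift of an acyl group between the two oxygens of an enol ester of a 1,3-dicarbonyl compound.

Same in both reactions: a chain of five atoms, O2, C9, C4, C8 and O7, with a methyl group on C8, plus an acyl carbon, C3, that keeps its own carbonyl oxygen. Now the two ends, read for both members at once. Left-hand side: an enol ester with its acyl group on O2 and a ketone at C8. Right-hand side: an enol ester with its acyl group on O7 and an aldehyde at C9.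

Bond by bond, for both members: O7-C3 forms and O2-C3 breaks. Along the chain, C8-C4 rises to a double bond and C9-O2 rises to a double bond. O7-C8 drops to a single bond and C4-C9 drops to a single bond.

The one changed group is the one on C3. The 3-methoxyphenyl member has a 3-methoxyphenyl ring there, and the hydrogen member has a hydrogen atom. Note the position: C3 is itself an atom whose bonds change, and the group sits directly on it on both sides of each reaction. On the left it is two bonds from O2, and on the right two bonds from O7. In the 3-methoxyphenyl member, the methoxy group is further off, meta to the ring carbon bonded to C3.

A reaction energy is, for both members, the difference between the reactant and the product, each at its lowest located minimum, left-hand side subtracted from right-hand side; lower means more negative or less positive, and a lower member is named only where the two differ by more than 1.0 kcal/mol; the reaction energies compared come from the single level B3LYP-D3(BJ)/def2-SVP, for the gas phase; the four numbers rest on the structures optimised at B3LYP-D3(BJ)/def2-SVP, on which the harmonic frequencies are computed at the same level; free energy is meant at 298.15 K, with each molecule as an ideal gas at 1 atm.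

In electronic energy the reaction energy of the 3-methoxyphenyl member is 4.5 kcal/mol and that of the hydrogen member 2.7 kcal/mol; the two differ by 1.8 kcal/mol, with the hydrogen member the lower.

Taken in free energy, the reaction energy is 4.1 kcal/mol in the 3-methoxyphenyl member's case and 2.3 kcal/mol in the hydrogen member's; the hydrogen member's reaction energy is the lower of the two, by 1.8 kcal/mol.

The difference, the hydrogen member's reaction energy less the 3-methoxyphenyl member's, is itself a reaction energy: that of a formal exchange, the hydrogen member's reaction run forwards and the 3-methoxyphenyl member's run backwards.

The step from electronic energy to free energy changes the reaction energy of the 3-methoxyphenyl member by -0.4 kcal/mol and that of the hydrogen member by -0.4 kcal/mol; the difference is -1.8 kcal/mol both times: unchanged to the tenth.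

For this class the count runs over 294 pairs, which draw on 224 reactions: 0.4 kcal/mol is the median size of a difference's change, 0.4 kcal/mol that of a reaction energy's shift; in eight pairs out of ten the change is 0.8 kcal/mol or less; of 76 pairs with a lower member in electronic energy, that member is still the lower in free energy in 54, the other one in none, and the call is too close in 22; this pair was itself counted.

Looking ahead to the next pair of this class, the difference in electronic energy serves as the estimate in free energy, to within 0.8 kcal/mol eight times out of ten; the lower member stays the lower in 54 of 76 pairs that can be ranked; here the difference is no steadier than a single reaction energy, whose median shift is 0.4 kcal/mol against 0.4 kcal/mol; the 0.8 kcal/mol reflects how the differences scatter, not how accurate the harmonic treatment is.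

In this pair the difference is the same to the tenth at both settings, within the rule's 0.8 kcal/mol; in electronic energy as in free energy, the lower reaction energy belongs to the hydrogen member.

How often such an estimate holds was counted on some computed cases of the class; for further cases it may hold less often.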